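`CS[C:9](=[S:2])[O:5][c:8]1ccccc1-c1cccc(Cl)c1>>CS[C:9]([S:2][c:8]1ccccc1-c1cccc(Cl)c1)=[O:5]`

`COc1cccc[c:8]1[O:5][C:9](SC)=[S:2]>>COc1cccc[c:8]1[S:2][C:9](SC)=[O:5]`

The two reactions shown share their class: either one, taken from left to right as drawn, is a 1,3 shift of an aryl group from oxygen to sulfur in O-aryl thiono compounds.

The single change between the two structures is one substituent on the ring that holds C8: the 3-chlorophenyl member carries a 3-chlorophenyl group where the methoxy member carries a methoxy group. In both members the left-hand side is a thiono compound. Its thiocarbonyl carbon, C9, holds a methylsulfanyl group, a double bond to S2 and a single bond to O5, and O5 links C9 to the ring carbon C8. The right-hand side is a carbonyl compound. It has a new bond, C8-S2, and C8-O5 is gone. O5-C9 rises to a double bond, and C9-S2 drops to a single bond. The changed group stands on none of the atoms whose bonds change: its place is the ring carbon next to C8, on the left-hand side, where C8 bears O5, and on the right-hand side, where C8 bears S2. In the 3-chlorophenyl member this group is joined to that ring carbon through a carbon atom of its own ring, and its chlorine stands at the meta position of that second ring. In the methoxy member the group is joined through its oxygen atom, which also bears a methyl group and is a different atom from O5.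

Reaction energies are ranked with their signs, the more negative being the lower, and not ranked at 1.0 kcal/mol or less apart; both reaction energies are defined alike: the difference between the reactant and the product, each at its lowest located minimum, with the left-hand side subtracted; the reaction energies compared are electronic ones, for the gas phase; the structures of reactants and products were optimised once, at B3LYP-D3(BJ)/def2-SVP, and both levels use them.

At M06-2X/def2-TZVP, -11.7 kcal/mol is computed as the reaction energy of the 3-chlorophenyl member, -13.7 kcal/mol as that of the methoxy member, so that the methoxy member lies 2.0 kcal/mol lower.

At ωB97M-V/def2-TZVP the 3-chlorophenyl member shows a reaction energy of -13.3 kcal/mol, the methoxy member one of -15.3 kcal/mol, so that the methoxy member lies 2.0 kcal/mol lower.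

The methoxy member's reaction energy less the 3-chlorophenyl member's equals the energy of an exchange on paper, in which the methoxy member's reaction runs forwards and the 3-chlorophenyl member's backwards.

The shifts from M06-2X/def2-TZVP to ωB97M-V/def2-TZVP are -1.6 kcal/mol (the 3-chlorophenyl member) and -1.6 kcal/mol (the methoxy member): the difference stays at -2.0 kcal/mol, the same to the tenth.

For this class the count runs over 160 pairs, which draw on 145 reactions: by size, reaction energies shift by 1.3 kcal/mol in the median and differences change by 0.1 kcal/mol; eight in ten differences change by no more than 0.2 kcal/mol; 52 pairs can be ranked at M06-2X/def2-TZVP, and at ωB97M-V/def2-TZVP the ranking is unchanged in 50, reversed in none and lost, as too close, in 2; this pair is one of the pairs counted for the class.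

If a further pair from the class is to be judged, no correction is applied: the difference at M06-2X/def2-TZVP is taken over at ωB97M-V/def2-TZVP, and eight times out of ten that misses by 0.2 kcal/mol or less; in 50 of the 52 ranked pairs the lower member stays the same; single reaction energies are shifted at least twice as much, 1.3 kcal/mol against 0.1 kcal/mol in the median; the counts compare one setting with the other and give no verdict on either level.

The rule holds exactly here: the difference is the same to the tenth at both settings; at M06-2X/def2-TZVP as at ωB97M-V/def2-TZVP, the lower reaction energy belongs to the methoxy member.

How often such an estimate holds was counted on some computed cases of the class; for further cases it may hold less often.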